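`C[C:7](C)=[S+:5][O-:2].C[C:9]#[CH:8]>>C[C:7]1(C)[S:5][O:2][C:9](C)=[CH:8]1`

`C[C:7](C)=[S+:5][O-:2].C[Si](C)(C)C[C:9]#[CH:8]>>C[Si](C)(C)C[C:9]1=[CH:8][C:7](C)(C)[S:5][O:2]1`

As drawn, from left to right, either reaction is a 1,3-dipolar cycloaddition of a sulfine (a thiocarbonyl oxide) to an alkyne.

One change separates the two structures: the group on C9 of the alkyne. In the methyl member, C9 bears a methyl group. In the (trimethylsilyl)methyl member, C9 bears a methylene carbon, and that carbon carries the trimethylsilyl group, with silicon two bonds from C9. C9 gains a bond in the reaction, so the changed group sits directly on a reacting atom.

The sulfine is the same in both: C7 carries two methyl groups and is double-bonded to S5, and S5 carries O2, with a formal plus on S5 and a formal minus on O2. Each alkyne is terminal, with hydrogen on C8.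

In both reactions two bonds form: C7-C8 and O2-C9. No bond breaks as drawn. C7-S5 drops to a single bond, and C8-C9, triple in the alkyne, is drawn double in the product.

Each product is a neutral five-membered ring running C7, S5, O2, C9, C8. C7 still has its two methyl groups, C8 its hydrogen, and C9 the group that defines the member.

No structure is optimised anew for either level: the geometries are those of B3LYP-D3(BJ)/def2-SVP; at 1.0 kcal/mol or less a gap counts as too close to call; the kind of energy and the medium stay the same throughout: electronic energy, in the gas phase; a barrier means, for both members, the height above the separated molecules.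

For the methyl member the barrier at M06-2X/def2-TZVP is 24.1 kcal/mol, for the (trimethylsilyl)methyl member it is 22.9 kcal/mol; the (trimethylsilyl)methyl member's is the lower by 1.2 kcal/mol.

The barriers at ωB97M-V/def2-TZVP are 23.6 kcal/mol for the methyl member and 22.3 kcal/mol for the (trimethylsilyl)methyl member; the gap is 1.3 kcal/mol, and the lower barrier is the (trimethylsilyl)methyl member's.

The barriers move by -0.5 kcal/mol for the methyl member and by -0.6 kcal/mol for the (trimethylsilyl)methyl member between M06-2X/def2-TZVP and ωB97M-V/def2-TZVP; with its sign, as the (trimethylsilyl)methyl member's barrier less the methyl member's, the gap reads -1.2 kcal/mol and then -1.3 kcal/mol: a move of 0.1 kcal/mol.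

Among 566 counted pairs that 461 reactions of the class form, the same change of level moves a barrier by 0.6 kcal/mol in the median and a pair's gap by 0.2 kcal/mol, sizes without sign; eight of ten gaps move by 0.5 kcal/mol or less; of the 259 pairs whose gap is called at M06-2X/def2-TZVP, the order is kept at ωB97M-V/def2-TZVP by 251, turned round by none and too close to call for 8; the count holds this pair too.

Turning to a further pair of the class, the gap at M06-2X/def2-TZVP carries over to ωB97M-V/def2-TZVP as it is, within 0.5 kcal/mol in eight cases of ten; the barriers themselves move at least twice as far: 0.6 kcal/mol in the median against 0.2 kcal/mol; these numbers are on the change of level alone, not on how true either level is.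

Worked on this pair: a move of 0.1 kcal/mol, within the 0.5 kcal/mol that eight of ten keep; the order of the two holds, with the (trimethylsilyl)methyl member the lower at M06-2X/def2-TZVP as at ωB97M-V/def2-TZVP.

How often such an estimate holds was counted on some computed cases of the class; for further cases it may hold less often.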